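Which bonds change in this step, and how far do its computed numbers depend on the method? Start with the drawing: `CC(C)(C)[C:8](=[O:4])[N-:6][N+:2]#[C:1]c1ccc(C#N)cc1>>CC(C)(C)[c:8]1[o:4][c:1](-c2ccc(C#N)cc2)[n:2][n:6]1`. The step drawn here, read from left to right, is a ring closure of an N-acyl nitrile imine to a 1,3,4-oxadiazole.

On the left stands one open-chain molecule. A tert-butyl group sits on C8, and C8 also carries O4 as a carbonyl oxygen, joined by a double bond. The third partner of C8 is N6, which bears a formal negative charge. N6 is bonded to N2, which bears a formal positive charge, and N2 is joined by a triple bond to C1. On C1 sits a phenyl ring with a cyano group para to C1. The two formal charges on neighbouring nitrogens cancel, and the molecule as a whole is neutral.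

On the right stands a neutral oxadiazole, a five-membered ring of two carbons, two nitrogens and one oxygen, with a substituent on each carbon. Its ring atoms run O4, C1, N2, N6, C8. The drawing has one new bond, C1-O4, which joins the carbon of the former triple bond to the carbonyl oxygen and closes the ring. No link between two atoms is gone. C8-O4 drops to a single bond, and N6-C8 gains double-bond character. C1-N2, a triple bond on the left, is a ring bond on the right. The formal charges on N2 and N6 are gone from the product.

Reaction energies are differences between the reactant and the product, each at its lowest located minimum; all energies are electronic energies in the gas phase; one set of geometries, optimised at B3LYP-D3(BJ)/def2-SVP, serves both levels. The reaction energy of this step is -39.9 kcal/mol at M06-2X/def2-TZVP, -43.8 kcal/mol at ωB97M-V/def2-TZVP: a shift of -3.9 kcal/mol. Among the 134 steps counted for this class, the shift has a median of -3.3 kcal/mol, eight of ten from -3.6 kcal/mol to -3.1 kcal/mol; this step, not one of those counted, lies under that span. For a further step in this class, the reaction energy at ωB97M-V/def2-TZVP is estimated as the one at M06-2X/def2-TZVP less 3.3 kcal/mol, allowing 0.3 kcal/mol, as far as that span reaches from the median; the margin is on the shift between the two levels alone, not on how accurate either level is. This step by the rule: -39.9 kcal/mol less 3.3 kcal/mol comes to -43.2 kcal/mol; the calculation at ωB97M-V/def2-TZVP has -43.8 kcal/mol; the two values lie 0.6 kcal/mol apart, outside the margin; taken over unchanged, the value at M06-2X/def2-TZVP would lie 3.9 kcal/mol from the one at ωB97M-V/def2-TZVP.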